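Let us start with the groups, and you can read them straight off the step as drawn: `C[C@@H:4]1[C:8](=O)[CH:7]=[C:3]1[N+](=O)[O-]>>C/[CH:4]=[C:3](\[N+](=O)[O-])[CH:7]=[C:8]=O`. The ring in the reactant has four atoms: C4, C8, C7 and C3. C4 carries a methyl group and a hydrogen. One neighbour of C4 is C8, a carbonyl carbon; its other neighbour is C3, which carries the nitro group. C7 has one hydrogen, stands between C8 and C3, and is joined to C3 by a double bond.

What has to happen to these atoms? Compare the two sides. C8-C4 breaks, and the ring opens to a chain. C8-C7 gains double-bond character, C3-C4 rises to a double bond, and C7-C3 drops to a single bond. As drawn, from left to right, this step is an electrocyclic ring opening of a cyclobutenone to a vinylketene.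

Now, when somebody says "the barrier" of this step, which number do they mean? One saddle point can be quoted as several numbers, all correct, so you have questions to put. How high is the climb? Does that figure stay put when you swap the method? And where does the path end, relative to where it began?

Before any energy, you need the convention. For what comes next, unless something else is named, barriers are counted from the minimum at the reactant end of the path and given in electronic energy, in the gas phase, at ωB97M-V/def2-TZVP//B3LYP-D3(BJ)/def2-SVP. For the climb to the saddle point, the calculation finds a 26.0 kcal/mol barrier at ωB97M-V/def2-TZVP//B3LYP-D3(BJ)/def2-SVP in the gas phase, in electronic energy, above the minimum at the reactant end of the path.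

What happens when you swap the method? Level after level on the same structures (the saddle point and the minima on both sides, from B3LYP-D3(BJ)/def2-SVP), the barrier in electronic energy above the minimum at the reactant end of the path in the gas phase reads 22.0 kcal/mol at B3LYP-D3(BJ)/def2-SVP, 21.2 kcal/mol at B3LYP-D3(BJ)/def2-TZVP, 24.5 kcal/mol at PBE0-D3(BJ)/def2-SVP, 26.7 kcal/mol at ωB97X-D/6-311+G(d,p) and 26.0 kcal/mol at ωB97M-V/def2-TZVP.

How does each of the other levels stand against the level of the geometries? Take the shifts one at a time. To begin with, in electronic energy in the gas phase, the change from B3LYP-D3(BJ)/def2-SVP to B3LYP-D3(BJ)/def2-TZVP//B3LYP-D3(BJ)/def2-SVP moves the barrier, counted from the minimum at the reactant end of the path, by 0.8 kcal/mol: the two values count as about the same. Next, in electronic energy in the gas phase, the change from B3LYP-D3(BJ)/def2-SVP to PBE0-D3(BJ)/def2-SVP//B3LYP-D3(BJ)/def2-SVP raises the barrier, counted from the minimum at the reactant end of the path, by 2.5 kcal/mol. And for the third, in electronic energy in the gas phase, the change from B3LYP-D3(BJ)/def2-SVP to ωB97X-D/6-311+G(d,p)//B3LYP-D3(BJ)/def2-SVP raises the barrier, counted from the minimum at the reactant end of the path, by 4.7 kcal/mol.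

Where does the step lead? At the far end stands `C/[CH:4]=[C:3](/[CH:7]=[C:8]=O)[N+](=O)[O-]`, an open chain in which C8 carries only the oxygen and C7. The step has a reaction energy of -8.3 kcal/mol at B3LYP-D3(BJ)/def2-SVP in the gas phase, in electronic energy, between the minima at the two ends of the path. It also has a reaction energy of -4.2 kcal/mol at ωB97M-V/def2-TZVP//B3LYP-D3(BJ)/def2-SVP in the gas phase, in electronic energy, between the minima at the two ends of the path.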